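How far does the barrier of this step differ between two kinds of calculation, and what should I allow for on a next step of its class?

Let us read the drawing, with the groups around its reacting atoms: `COc1cccc([C@H:1]2O[CH2:7][CH:4]=[CH:5]2)c1>>COc1cccc(-[c:1]2o[cH:7][cH:4][cH:5]2)c1.[H][H]`. The step drawn here, read from left to right, is a loss of dihydrogen from a five-membered ring (a 1,4-elimination across the ring).

The reactant is a dihydrofuran: a five-membered ring of C1, the ring oxygen, C7, C4 and C5, with its one double bond between C4 and C5. The two ring carbons joined to the oxygen are the ones that give up hydrogen. C1 carries H1 and a benzene ring, and that benzene ring has a methoxy group meta to the point of attachment. C1 is also bonded to C5, one of the two alkene carbons, and it is a stereocentre as drawn. C7 is a methylene carbon: it carries H7 and a second hydrogen, and its carbon neighbour is C4, the other alkene carbon. C4 and C5 each carry one hydrogen, and these two stay where they are.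

Now the changes. The H1-C1 bond breaks, the C7-H7 bond breaks, and H1-H7 forms, so the two hydrogens leave as dihydrogen, the second product. The ring keeps all five of its atoms, and both of its carbon-oxygen bonds stay in place. Inside the ring, C1-C5 rises to a double bond, C4-C7 rises to a double bond, and C5-C4 drops to a single bond. The new ring is a furan: C1 now bears the methoxyphenyl group and no hydrogen, and C7 bears one hydrogen.

The geometries come from B3LYP-D3(BJ)/def2-SVP; the barriers, electronic energies in the gas phase, count from the reactant at its lowest located minimum. Between B3LYP-D3(BJ)/def2-SVP and ωB97M-V/def2-TZVP this step's barrier moves by +3.5 kcal/mol: from 48.7 kcal/mol to 52.2 kcal/mol. That move has a median of +2.8 kcal/mol in its class (149 steps computed alike) and runs from +2.2 kcal/mol to +3.6 kcal/mol in eight of ten: this step lies inside that span. Add the class's median to a barrier at B3LYP-D3(BJ)/def2-SVP: in eight of ten or more of these steps the sum lay within 0.8 kcal/mol of the barrier at ωB97M-V/def2-TZVP; on a next step of the class allow for as much. Tried on this step: 51.5 kcal/mol expected, 52.2 kcal/mol found at ωB97M-V/def2-TZVP: off by 0.7 kcal/mol, inside the allowance.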